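`Clc1ccc([C:1]#[N+:5][S-:9])cc1.CC(=O)O[CH:4]=[CH2:7]>>CC(=O)O[C@@H:4]1[S:9][N:5]=[C:1](c2ccc(Cl)cc2)[CH2:7]1`

`Clc1ccc([C:1]#[N+:5][S-:9])cc1.CS[CH:4]=[CH2:7]>>CS[C@@H:4]1[S:9][N:5]=[C:1](c2ccc(Cl)cc2)[CH2:7]1`

The two reactions drawn here belong to one class: read from left to right, each is a 1,3-dipolar cycloaddition of a nitrile sulfide to an alkene.

Both the acetoxy member and the methylthio member begin from the same nitrile sulfide. Its chain runs C1, N5, S9: C1 is triple-bonded to N5, N5 carries the formal positive charge and S9 the formal negative one. A chlorophenyl ring stands on C1, with its chlorine para to the point of attachment. The other partner is an alkene with a bare methylene end, C7, and a substituted end, C4, which also carries one hydrogen. In the acetoxy member this alkene is vinyl acetate; in the methylthio member it is methyl vinyl sulfide.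

The bond changes are the same in both reactions. Two bonds form: C1-C7 and S9-C4. No bond breaks outright. C7-C4 drops to a single bond, and C1-N5 goes from triple to double as drawn.

The one group that differs is the substituent on C4: an acetoxy group, joined through its oxygen, in the acetoxy member, and a methylthio group, joined through its sulfur, in the methylthio member. That group stands directly on a reacting atom: C4 takes on the new bond to S9.

Each product is a five-membered ring holding one sulfur, one nitrogen and three carbons. The ring runs S9, N5, C1, C7, C4 and back to S9, with the chlorophenyl ring still on C1 and the changed group still on C4.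

Each structure is the one optimised at B3LYP-D3(BJ)/def2-SVP, whatever the level of its energy; which barrier is the lower is said only for gaps over 1.0 kcal/mol; the numbers compared are electronic energies in the gas phase; a barrier means, for both members, the height above the separated molecules.

At M06-2X/def2-TZVP the calculation gives 9.4 kcal/mol for the acetoxy member and 8.1 kcal/mol for the methylthio member; the gap is 1.3 kcal/mol, and the lower barrier is the methylthio member's.

The acetoxy member's barrier stands at 8.2 kcal/mol and the methylthio member's at 7.2 kcal/mol at ωB97M-V/def2-TZVP; at 1.0 kcal/mol apart the two are too close to call.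

Set against M06-2X/def2-TZVP, ωB97M-V/def2-TZVP moves the acetoxy member's barrier by -1.2 kcal/mol and the methylthio member's by -0.9 kcal/mol; taken as the methylthio member's barrier less the acetoxy member's, the gap is -1.3 kcal/mol at M06-2X/def2-TZVP and -1.0 kcal/mol at ωB97M-V/def2-TZVP, a move of 0.3 kcal/mol.

For the 1,039 pairs counted in this class, which 586 reactions make up, barriers move by 1.3 kcal/mol in the median, gaps by 0.3 kcal/mol, each taken without its sign; in eight of ten pairs the gap moves by 0.5 kcal/mol at most; 696 of the pairs have a gap that is called at M06-2X/def2-TZVP: at ωB97M-V/def2-TZVP the order is kept in 641 of these, turned round in none and too close to call in 55; this pair is one of those counted.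

Should a further pair of this class come up, take the gap at M06-2X/def2-TZVP as the estimate of the gap at ωB97M-V/def2-TZVP, usually to within 0.5 kcal/mol; against a gap's 0.3 kcal/mol, a barrier's own median move is 1.3 kcal/mol: twice as much or more; none of these numbers says how accurate either level is.

The gap of this pair moves by 0.3 kcal/mol, which lies within the 0.5 kcal/mol of eight in ten; the order of the two is called at M06-2X/def2-TZVP and too close to call at ωB97M-V/def2-TZVP.

How often such an estimate holds was counted on some computed cases of the class; for further cases it may hold less often.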